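For the reaction `CC[CH:8]=[C:2]=O.O=[C:7]=[CH:5]F>>CC[C@H:8]1[C:2](=O)[C@H:5](F)[C:7]1=O`, which bonds have to be made, what sits at the reacting atoms, and what barrier does the calculation give for this step in each of its two kinds of calculation? The bonds to be made are C8-C7 and C2-C5, and the bonds C8-C2 and C5-C7 each drop to a single bond. The step drawn here, read from left to right, is a [2+2] cycloaddition of two ketenes to a cyclobutane-1,3-dione. Ethylketene, `CC[CH:8]=[C:2]=O`, is a chain of C8, C2 and an oxygen atom joined by two cumulated double bonds; C8 carries one hydrogen and an ethyl group, and C2 is bonded to C8 and the oxygen alone. Fluoroketene, `O=[C:7]=[CH:5]F`, has C7 between C5 and an oxygen atom, again with two cumulated double bonds, and C5 carries one hydrogen and one fluorine. The new bonds pair the two molecules crosswise: C8-C7 joins the substituted end of ethylketene to the central carbon of fluoroketene, and C2-C5 joins the central carbon of ethylketene to the substituted end of fluoroketene. The ethyl group, the fluorine and the two hydrogens stay on the atoms that carry them in the reactants, and each carbon-oxygen double bond stands as drawn. In the product, `CC[C@H:8]1[C:2](=O)[C@H:5](F)[C:7]1=O`, the new bonds close a four-membered carbon ring, C8, C7, C5 and C2 in that order around it. C2 and C7 are now ring carbonyl carbons facing each other across the ring, and C8 and C5 are now saturated ring carbons, each drawn as a stereocentre. Both barriers are electronic energies in the gas phase, counted from the separated molecules, on geometries from B3LYP-D3(BJ)/def2-SVP. This step's barrier reads 3.7 kcal/mol at B3LYP-D3(BJ)/def2-SVP and 5.2 kcal/mol at B3LYP-D3(BJ)/def2-TZVP, a move by +1.5 kcal/mol. In its class, 99 steps computed alike, the same change comes to +3.0 kcal/mol in the median and to between +1.7 kcal/mol and +4.0 kcal/mol in eight of ten: this step lies under the lower end of that span. A next step of this class computed alike: its barrier at B3LYP-D3(BJ)/def2-SVP plus the class's median, give or take 1.3 kcal/mol, is what to expect at B3LYP-D3(BJ)/def2-TZVP: it held in eight of ten or more of these steps. On this step itself 3.7 kcal/mol with the median added gives 6.7 kcal/mol, 1.5 kcal/mol from the 5.2 kcal/mol at B3LYP-D3(BJ)/def2-TZVP: outside that allowance; with nothing added the two barriers lie 1.5 kcal/mol apart; this step is itself among the 99 steps counted.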